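Question: for the step `CC(=O)c1ccc([C@H:8]2[CH:2]=[CH:7][CH2:4][O:3][S@@:9]2=O)cc1>>CC(=O)c1ccc(/[CH:8]=[CH:2]\[CH:7]=[CH2:4])cc1.O=[S:9]=[O:3]`, what barrier and what reaction energy does each level of theory give at one saddle point?

At the saddle point the reacting atoms C8, C2, C7, C4, O3 and S9 form a ring of six atoms, and its shape is endo. In the drawn reactant, C8 carries the aryl ring with its acetyl group and is bonded to S9, while C4 is bonded to O3. Two bonds break, C8-S9 and C4-O3. C8-C2 and C7-C4 each rise to a double bond, C2-C7 drops to a single bond, and O3-S9 rises to a double bond. S9 departs with O3 and its other oxygen as sulfur dioxide, and C8, C2, C7 and C4 remain as the diene. As drawn, from left to right, this step is a retro-hetero-Diels-Alder loss of sulfur dioxide from a sultine to a diene.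

The saddle point and the minima on both sides were optimised at B3LYP-D3(BJ)/def2-SVP, and every other level here is a single point on those geometries. This leaves three questions open. What does each other level do to the barrier of this saddle point? How high is the barrier at each level? What reaction energy does each level give? What follows is electronic energy at B3LYP-D3(BJ)/def2-SVP in the gas phase wherever nothing else is named, with each barrier counted from the reactant at its lowest located minimum.

The shifts come first, taken one functional after another. To begin, set against B3LYP-D3(BJ)/def2-SVP, B3LYP/6-31G(d)//B3LYP-D3(BJ)/def2-SVP moves the barrier, counted from the reactant at its lowest located minimum, by 0.4 kcal/mol, which counts as about the same, both in electronic energy in the gas phase. A change of basis set comes next: set against B3LYP-D3(BJ)/def2-SVP, B3LYP-D3(BJ)/def2-TZVP//B3LYP-D3(BJ)/def2-SVP lowers the barrier, counted from the reactant at its lowest located minimum, by 4.2 kcal/mol, both in electronic energy in the gas phase. Then a second functional enters: set against B3LYP-D3(BJ)/def2-SVP, PBE0-D3(BJ)/def2-TZVP//B3LYP-D3(BJ)/def2-SVP raises the barrier, counted from the reactant at its lowest located minimum, by 2.1 kcal/mol, both in electronic energy in the gas phase. A third functional closes the series: set against B3LYP-D3(BJ)/def2-SVP, M06-2X/6-311+G(d,p)//B3LYP-D3(BJ)/def2-SVP raises the barrier, counted from the reactant at its lowest located minimum, by 8.1 kcal/mol, both in electronic energy in the gas phase.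

Now the barriers themselves, in that same order of levels. The starting point is a barrier in electronic energy above the reactant at its lowest located minimum at B3LYP-D3(BJ)/def2-SVP in the gas phase that comes to 22.3 kcal/mol. Beside it stands a barrier in electronic energy above the reactant at its lowest located minimum at B3LYP/6-31G(d)//B3LYP-D3(BJ)/def2-SVP in the gas phase that comes to 22.7 kcal/mol. Next comes a barrier in electronic energy above the reactant at its lowest located minimum at B3LYP-D3(BJ)/def2-TZVP//B3LYP-D3(BJ)/def2-SVP in the gas phase that comes to 18.0 kcal/mol. The calculation then arrives at a barrier in electronic energy above the reactant at its lowest located minimum at PBE0-D3(BJ)/def2-TZVP//B3LYP-D3(BJ)/def2-SVP in the gas phase that comes to 24.4 kcal/mol. The series ends with a barrier in electronic energy above the reactant at its lowest located minimum at M06-2X/6-311+G(d,p)//B3LYP-D3(BJ)/def2-SVP in the gas phase that comes to 30.4 kcal/mol.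

What remains is the energy between the reactant and the pair of diene and sulfur dioxide. The geometry's own level yields a reaction energy of 14.0 kcal/mol in electronic energy between the separate, relaxed molecules of the two sides at B3LYP-D3(BJ)/def2-SVP in the gas phase. Beside it stands a reaction energy of 3.7 kcal/mol in electronic energy between the separate, relaxed molecules of the two sides at B3LYP/6-31G(d)//B3LYP-D3(BJ)/def2-SVP in the gas phase. Next comes a reaction energy of 2.8 kcal/mol in electronic energy between the separate, relaxed molecules of the two sides at B3LYP-D3(BJ)/def2-TZVP//B3LYP-D3(BJ)/def2-SVP in the gas phase. The calculation then arrives at a reaction energy of 11.1 kcal/mol in electronic energy between the separate, relaxed molecules of the two sides at PBE0-D3(BJ)/def2-TZVP//B3LYP-D3(BJ)/def2-SVP in the gas phase. The series ends with a reaction energy of 17.6 kcal/mol in electronic energy between the separate, relaxed molecules of the two sides at M06-2X/6-311+G(d,p)//B3LYP-D3(BJ)/def2-SVP in the gas phase. Outside that comparison, ωB97M-V/def2-TZVP, which benchmarks usually find more accurate, gives this step a reaction energy of +8.4 kcal/mol on the same geometries. ωB97M-V/def2-TZVP also gives this step a barrier of 28.5 kcal/mol, though there it is not clearly the better level.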